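Notes to self on the ring closure `C/[CH:7]=[CH:9]/[CH:8]=[CH:4]/N>>C[C@H:7]1[CH:9]=[CH:8][C@@H:4]1N`. Start with what the drawing shows. The reactant `C/[CH:7]=[CH:9]/[CH:8]=[CH:4]/N` is a chain of four carbons, C7, C9, C8 and C4, with two double bonds. C7 carries a methyl group and one hydrogen. C4 carries the amino group and one hydrogen. C9 and C8, the inner pair, carry hydrogen alone. In the product `C[C@H:7]1[CH:9]=[CH:8][C@@H:4]1N` the two chain ends are joined. The bond C4-C7 forms. C4-C8 drops to a single bond, C9-C7 drops to a single bond, and C8-C9 rises to a double bond. At the saddle point the reacting atoms make a ring of four atoms. Both substituents sit on the two carbons that become bonded to each other, and both of these carbons are stereocentres in the product.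

The saddle point and the minima on both sides were optimised at B3LYP-D3(BJ)/def2-SVP; each of the other levels is a single point on those geometries. Questions to keep open: how high is the barrier, and how much does the number move when the level is changed?

Convention for the energies: what follows is electronic energy at B3LYP-D3(BJ)/def2-SVP in the gas phase wherever nothing else is named, with each barrier counted from the minimum at the reactant end of the path.

Shifts come before the values, taken level by level. With the dispersion term left off, going from B3LYP-D3(BJ)/def2-SVP to B3LYP/def2-SVP//B3LYP-D3(BJ)/def2-SVP, in electronic energy in the gas phase, moves the barrier, counted from the minimum at the reactant end of the path, by 0.9 kcal/mol, which counts as about the same. For the next level, going from B3LYP-D3(BJ)/def2-SVP to M06-2X/def2-TZVP//B3LYP-D3(BJ)/def2-SVP, in electronic energy in the gas phase, moves the barrier, counted from the minimum at the reactant end of the path, by 0.6 kcal/mol, which counts as about the same. For the remaining level, going from B3LYP-D3(BJ)/def2-SVP to ωB97M-V/def2-TZVP//B3LYP-D3(BJ)/def2-SVP, in electronic energy in the gas phase, moves the barrier, counted from the minimum at the reactant end of the path, by 0.6 kcal/mol, which counts as about the same.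

Now the barriers themselves, in the same order of levels. The calculation finds that on the geometries optimised at B3LYP-D3(BJ)/def2-SVP, the saddle point's and those of the minima on both sides, the barrier in electronic energy above the minimum at the reactant end of the path in the gas phase comes to 37.8 kcal/mol at B3LYP-D3(BJ)/def2-SVP, 38.7 kcal/mol at B3LYP/def2-SVP, 38.5 kcal/mol at M06-2X/def2-TZVP and 37.2 kcal/mol at ωB97M-V/def2-TZVP.

How does the four-membered ring compare in energy with the open chain? At the geometry's own level the calculation gives a reaction energy in electronic energy between the minima at the two ends of the path at B3LYP-D3(BJ)/def2-SVP in the gas phase that comes to 17.4 kcal/mol. Next it gives a reaction energy in electronic energy between the minima at the two ends of the path at B3LYP/def2-SVP//B3LYP-D3(BJ)/def2-SVP in the gas phase that comes to 18.4 kcal/mol. Then comes a reaction energy in electronic energy between the minima at the two ends of the path at M06-2X/def2-TZVP//B3LYP-D3(BJ)/def2-SVP in the gas phase that comes to 14.3 kcal/mol. The remaining single point gives a reaction energy in electronic energy between the minima at the two ends of the path at ωB97M-V/def2-TZVP//B3LYP-D3(BJ)/def2-SVP in the gas phase that comes to 12.2 kcal/mol.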